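At the reactant end of the path, before any bond has started to change, there is a single molecule, and the step as drawn runs `CO[C:5]1=[C:4](F)[CH2:3][O:2][C:8](=O)[CH2:7]1>>CO[C:5]([C:4](F)=[CH2:3])=[CH2:7].O=[C:8]=[O:2]`. The step drawn here, read from left to right, is a retro-hetero-Diels-Alder loss of carbon dioxide from a 3,6-dihydro-2-pyranone to a diene.

What does that one molecule contain? Read round from C5, its ring of six atoms runs C5, C4, C3, O2, C8, C7 and back to C5. C5 and C4 share the one double bond of the ring. C3 and C7 are methylene carbons, each carrying two hydrogens. C8 is the carbonyl carbon of a cyclic ester group: its carbonyl oxygen stands outside the ring, and O2 is the ring oxygen that joins C8 to C3.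

What sits on or beside the reacting atoms? C5 bears a methoxy group and C4 bears a fluorine atom, so the two substituents stand on neighbouring carbons, one at each end of the ring double bond. C5 is also joined to C7, the methylene carbon beside the carbonyl group. C4 is joined to C3, the methylene carbon beside the ring oxygen. Both substituents stay on the same carbons from one end of the step to the other.

Which bonds break? Two do, and both are single bonds of the ring. C7-C8 joins a methylene carbon to the carbonyl carbon, and it breaks. C3-O2 joins the other methylene carbon to the ring oxygen, and it breaks as well. With both gone, the ring is cut into two pieces. No pair of atoms that stands apart in the reactant ends up bonded.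

What happens to the bonds that remain? C7-C5 rises to a double bond, and C4-C3 rises to a double bond. C5-C4 drops to a single bond. O2-C8 rises to a double bond.

What leaves, and what stays? C8 departs with O2 and its carbonyl oxygen as `O=C=O`. The chain of C7, C5, C4 and C3 remains as `[CH2:3]=[C:4](F)[C:5](=[CH2:7])OC`, with a methylene end at C7 and another at C3, the methoxy group on C5 and the fluorine atom on C4.

At B3LYP-D3(BJ)/def2-SVP in the gas phase: electronic energies, counted from the minimum at the reactant end of the path; a bond's progress is the share made of its change in Wiberg bond order between the path's two ends. The step has a barrier of 29.9 kcal/mol and a reaction energy of -8.5 kcal/mol. At the saddle point C7-C8 measures 1.66 Å (bond order 0.75) and C3-O2 measures 2.15 Å (bond order 0.31). At the saddle point the two breaking bonds have come 45% of their way on the mean; its class, 409 steps computed alike, has a median of 53%, with eight of ten from 50% to 56%: this step lies under the lower end of that span. Up to a reaction energy of -0.4 kcal/mol, their median, these steps make up the half with the lower reaction energies, with saddle points at a median of 53%; the other half at 54%: in this class the two halves do not part clearly; this step is of the half with the lower reaction energies. Three classes, computed alike and ordered by their median reaction energies, each with that median and, behind it, the median of how far the bonds have come at its saddle points: a diimide reduction of an alkene, 222 steps: -71.4 kcal/mol, 21%; a loss of carbon dioxide from a beta-lactone ([2+2] cycloreversion to an alkene), 142 steps: -14.7 kcal/mol, 59%; this step's class, 409 steps: -0.4 kcal/mol, 53%. Over the steps of this step's class the bond in C7-C8's place is the further along at the saddle point in 0 of every 100, the one in C3-O2's place in 100; in 0 the two are level or no call can be made; in this step C3-O2 is the further along.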